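The groups at the reacting atoms can be read straight off the two structures as drawn: `C/[N:3]=[N+:6](\C)[N-:7]C(=O)C(F)(F)F.C[CH:4]=[CH2:5]>>C[N:3]1[N:6](C)[N:7](C(=O)C(F)(F)F)[C@@H:4](C)[CH2:5]1`. As drawn, from left to right, this step is a 1,3-dipolar cycloaddition of an azimine to an alkene. The azimine `C/[N:3]=[N+:6](\C)[N-:7]C(=O)C(F)(F)F` is an open chain of three nitrogens. N3 carries a methyl group and is double-bonded to N6. N6, the middle nitrogen, carries a second methyl group and the formal positive charge. N7, at the other end of the chain, carries the formal negative charge and a trifluoroacetyl group, attached through its carbonyl carbon. The alkene is propene, `[CH2:5]=[CH:4]C`: C4 is the inner alkene carbon, bearing a methyl group and one hydrogen, and C5 is the methylene end. Two bonds form, N3-C5 at the methylene end and N7-C4 at the carbon with the methyl group. N3-N6 drops to a single bond, and C5-C4 drops to a single bond. The product `C[C@H:4]1[CH2:5][N:3](C)[N:6](C)[N:7]1C(=O)C(F)(F)F` is a saturated five-membered ring of three nitrogens and two carbons, with no formal charges, and C4 is a stereocentre drawn with one configuration. The level is B3LYP-D3(BJ)/def2-SVP throughout, and the kind of energy is electronic; a solvent model enters by single points alone, on the geometries optimised in the gas phase; each barrier stands above the separated molecules. In the gas phase this step's barrier is 4.5 kcal/mol; in a conductor-like polarizable continuum model of toluene it is 7.3 kcal/mol; the shift with the change of medium is +2.8 kcal/mol. Looking at all 203 counted steps of this class, the shifts centre on a median of +2.3 kcal/mol, with eight of ten inside +1.0 kcal/mol to +3.5 kcal/mol; this step is one of the counted; it lies within that span. For a further step that belongs to this class, the estimate of the barrier in the conductor-like model of toluene is the value in the gas phase plus 2.3 kcal/mol; that estimate has a margin of 1.3 kcal/mol (so far does the span reach from its median); that margin is on the change of medium alone; at 1.3 kcal/mol the margin is over half of the median's 2.3 kcal/mol: the rule says which way the barrier shifts rather than how far. For the step at hand, 4.5 kcal/mol plus 2.3 kcal/mol gives 6.8 kcal/mol, beside 7.3 kcal/mol computed in the conductor-like model of toluene, so that 0.5 kcal/mol lies between the two, inside the margin; with nothing added the gap would be 2.8 kcal/mol. With the geometries unchanged, a better level, ωB97M-V/def2-TZVP, gives this step a gas-phase barrier of 12.6 kcal/mol.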